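Bonds to make and break in `C[C:5](=[CH2:3])[CH2:8][CH2:9][CH3:4]>>C[C:5]([CH3:3])=[CH2:8].[CH2:4]=[CH2:9]`: C3-H4 forms, C4-H4 breaks, C9-C8 breaks. A carbon-hydrogen bond forms, a carbon-carbon bond breaks, a carbon-hydrogen bond breaks, two carbon-carbon single bonds become double bonds and a carbon-carbon double bond becomes a single bond: this pattern the step shares with the other members of its class, steps that start from one molecule, all from two public data sets, all recomputed at one level. Of a structure only the changing bonds, and which of them have an atom in common, decide on membership; 10 non-hydrogen atoms is the largest member's size.

Now the drawing, atom by atom. The reactant is an open-chain alkene with six carbons and one double bond, the one between C3 and C5. C3 is a methylene end with two hydrogens. C5 bears no hydrogen: its other two neighbours are an unlabelled methyl group and the chain that starts at C8. That chain has two methylene carbons, C8 and C9, and ends at C4, a methyl carbon with three hydrogens, H4 among them. At the saddle point the reacting atoms, these five carbons and H4, form a ring of six atoms. C9-C8 is the bond that divides the carbons between two molecules, four in one and two in the other. The four-carbon product is isobutene, `[CH2:8]=[C:5](C)[CH3:3]`: here C5-C8 rises to a double bond, C3-C5 drops to a single bond, and C3 is now a methyl carbon bearing the former H4. The two-carbon product is ethene, `[CH2:4]=[CH2:9]`: here C9-C4 rises to a double bond, and C4 and C9 each bear two hydrogens.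

Measured from the minimum at the reactant end of the path, the two barriers share one level, B3LYP-D3(BJ)/def2-SVP, which also gave geometries and harmonic frequencies; the gas counts as ideal, 1 atm, 298.15 K; in this class one molecule passes through the saddle point. From electronic to Gibbs free energy a barrier adds three changes: zero-point energy, thermal enthalpy, and entropy times minus the temperature. In free energy the barrier of this step reads 51.8 kcal/mol, in electronic energy 55.4 kcal/mol: they differ by the correction, -3.6 kcal/mol. 41 steps counted for the class: a median correction of -3.9 kcal/mol, four in five between -5.4 kcal/mol and -2.7 kcal/mol; this step's correction lies inside that range. To estimate a further step of this class, take 3.9 kcal/mol off its electronic barrier and expect to be within 1.5 kcal/mol, as for at least four in five counted steps. The rule's answer for this step is 51.5 kcal/mol, the calculated barrier 51.8 kcal/mol; they part by 0.3 kcal/mol: inside the margin.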